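Given `C[C:5]#[C:3]C.C[B:9](Br)[Br:7]>>C/[C:5](=[C:3](\C)[Br:7])[B:9](C)Br`, where C5-B9 and C3-Br7 must be made and B9-Br7 must be broken, how high is the barrier of this step, and where does it stand among the steps of its class? As drawn, from left to right, this step is a haloboration of an alkyne, boron and the halogen adding to one side over four centres. The alkyne carries one methyl group on each of C5 and C3. In the second molecule, B9 is three-coordinate and bears a methyl group, Br7 and a second bromine. The triple bond C5-C3 drops to a double bond. In the product, C5 bears its methyl group and the boron, which now bears a methyl group and one bromine, and C3 bears its methyl group and Br7; as drawn, B9 and Br7 stand on the same side of the double bond. Barriers from the separated molecules, in electronic energy, in the gas phase, on geometries optimised at B3LYP-D3(BJ)/def2-SVP. The barrier of this step: 10.6 kcal/mol at M06-2X/def2-TZVP; 8.2 kcal/mol at ωB97M-V/def2-TZVP; the move, -2.4 kcal/mol. For that change the class's median is -2.4 kcal/mol over 53 steps computed alike; eight of ten lie between -3.1 kcal/mol and -1.9 kcal/mol; this step lies inside that span. The barrier at M06-2X/def2-TZVP with the class's median added came within 0.7 kcal/mol of the barrier at ωB97M-V/def2-TZVP in eight of ten or more of these steps: allow for as much on a next step of the class. On this step itself the barrier at M06-2X/def2-TZVP lies 2.4 kcal/mol from the one at ωB97M-V/def2-TZVP; the median added brings it to 8.2 kcal/mol, 0.0 kcal/mol away: within the allowance. This step belongs to the 53 steps counted.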